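How far is the barrier of this step corrected, and what margin belongs on a further step of its kind?

Look at what sits on the reacting atoms in `C[O:6][C@@H:4]1[C@@H]2CC[C@@H:2]21>>C[O+:6]=[C-:4]C1CC[CH2:2]1`: C4 carries H4 and the methoxy group, whose oxygen is O6. The class of this step gathers steps that start from one molecule, drawn from two public data sets and recomputed at one level, in each of which, as here, a carbon-hydrogen bond forms, a carbon-carbon bond breaks, a carbon-hydrogen bond breaks and a carbon-oxygen single bond becomes a double bond. The class takes in which changing bonds share an atom and leaves out all else in a structure; in size the members go up to 10 non-hydrogen atoms.

The reactant is a methyl ether of a fused bicycle, in which a three-membered ring and a four-membered ring share one carbon-carbon bond. C2 is one of the two ring-fusion carbons. It bears one hydrogen and is bonded to C4, to the other ring-fusion carbon and to a methylene carbon of the four-membered ring. C4 is the third atom of the three-membered ring, bonded to both ring-fusion carbons. In the step, C4-C2 breaks, which opens the three-membered ring. C4-H4 breaks and C2-H4 forms, and O6-C4 rises to a double bond. In the product, C4 is a substituent on a four-membered ring, bonded to O6 and to one ring carbon; it bears a formal negative charge and O6 a formal positive one. C2 is now a methylene carbon of that ring, with the former H4 beside its own hydrogen.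

In this class one molecule passes through the saddle point; its barriers here are measured from the minimum at the reactant end of the path, at B3LYP-D3(BJ)/def2-SVP, gas phase, on that level's own geometries and harmonic frequencies. No vibration is ever at rest; what all of them keep at absolute zero is the zero-point energy, and its change enters the barrier. With zero-point energy the barrier of this step reads 55.2 kcal/mol, in electronic energy 58.9 kcal/mol: they differ by the correction, -3.7 kcal/mol. The class is counted over 199 steps: their median correction is -4.3 kcal/mol, and four in five of them fall between -5.3 kcal/mol and -3.2 kcal/mol; the step told here lies inside that range. To estimate a further step of this class, take 4.3 kcal/mol off its electronic barrier and expect to be within 1.1 kcal/mol, as for at least four in five counted steps. Here: 54.6 kcal/mol with the median correction, 55.2 kcal/mol by the calculation: 0.6 kcal/mol apart, inside the margin.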